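Two aryl groups stand beside the reacting atoms in `O=[N+]([O-])c1ccc([C:7]#[N+:4][N-:9][C:1](c2ccccc2)=[O:6])cc1>>O=[N+]([O-])c1ccc(-[c:7]2[o:6][c:1](-c3ccccc3)[n:9][n:4]2)cc1`: a phenyl ring bearing a nitro group para to its point of attachment stands on C7, and an unsubstituted phenyl ring stands on C1. As drawn, from left to right, this step is a ring closure of an N-acyl nitrile imine to a 1,3,4-oxadiazole.

The reactant is one open-chain molecule, and its reacting atoms form the sequence C7, N4, N9, C1, O6. C7 has two neighbours, the nitrophenyl ring and N4, and it is joined to N4 by a triple bond. N4 carries a formal positive charge and has N9 as its other neighbour. N9 carries a formal negative charge and is singly bonded to N4 and to C1. C1 is the carbon of a carbonyl group: it bears the unsubstituted phenyl ring, and O6 is doubly bonded to it. O6 is terminal, with no further neighbour. None of these atoms bears a hydrogen. The nitro group lies outside the sequence and has its own pair of formal charges on both sides of the arrow.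

One bond forms in the step and none breaks: C7-O6 is the new bond, and it joins the two ends of the sequence. C1-O6 drops to a single bond. N9-C1 rises to a double bond. C7-N4, triple in the reactant, is a double bond in the product when the ring is written with alternating bonds. The nitrogen-nitrogen bond is drawn single on both sides of the arrow. The product holds a five-membered ring of two carbons, two nitrogens and one oxygen; O6 now bridges C7 and C1, each ring carbon keeps its aryl group, and the formal charges on N4 and N9 are gone.

Counted from the reactant at its lowest located minimum; in this class one molecule passes through the saddle point; all at B3LYP-D3(BJ)/def2-SVP, geometries and harmonic frequencies too, as an ideal gas at 298.15 K and 1 atm. Added here are the changes in zero-point energy and thermal enthalpy and the entropy term, which is minus the temperature times the change in entropy. The barrier goes from 6.1 kcal/mol in electronic energy to 7.0 kcal/mol in free energy: by +0.9 kcal/mol. One molecule keeps its translation and nearly all its rotation: the entropy term alone comes to +1.9 kcal/mol. Over 97 counted reactions of the class: a median of +0.8 kcal/mol, +0.4 kcal/mol to +1.4 kcal/mol for four in five; here it lies inside that range. A margin of 0.6 kcal/mol around the electronic barrier plus 0.8 kcal/mol took in at least four in five of these reactions: keep it for a further reaction. For this reaction the sum is 6.9 kcal/mol, the computed barrier 7.0 kcal/mol: a gap of 0.1 kcal/mol, inside the margin.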